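`FC(F)[C:4]1=[C:5](Cl)[C@@H:1]2CC[C@H:2]1[C:9]2=[O:7]`

A: C9 carries the carbonyl oxygen O7 and is bonded to C1 and C2. C1 is bonded to C5, which bears the chlorine, and C2 is bonded to C4, which bears the difluoromethyl group. C4 and C5 share a double bond, and two methylene groups also link C1 and C2. The step as drawn is `FC(F)[C:4]1=[C:5](Cl)[C@@H:1]2CC[C@H:2]1[C:9]2=[O:7]>>[O+:7]#[C-:9].FC(F)[C:4]1=[CH:2]CC[CH:1]=[C:5]1Cl`.

B: As drawn, from left to right, this step is a cheletropic loss of carbon monoxide from a cyclic ketone to a diene.

A: C1-C9 and C2-C9 break, and C9 and O7 leave as carbon monoxide, with C9-O7 rising to a triple bond. C1-C5 rises to a double bond. C4-C2 rises to a double bond. C5-C4 drops to a single bond. What stays is a ring of six carbons that still bears the chlorine and the difluoromethyl group.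

B: At which level was the geometry found?

A: The saddle point and the minima on both sides were optimised at B3LYP-D3(BJ)/def2-SVP. Every other level here is a single point on those geometries.

B: Then two questions are open. How high is the barrier at each level, and how far does the number differ from level to level?

A: Unless something else is named, an energy here is an electronic energy at B3LYP-D3(BJ)/def2-SVP in the gas phase, and a barrier is counted from the reactant at its lowest located minimum. The step has a barrier in electronic energy above the reactant at its lowest located minimum at B3LYP-D3(BJ)/def2-SVP in the gas phase that comes to 35.1 kcal/mol.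

B: And the single points?

A: Next comes a barrier in electronic energy above the reactant at its lowest located minimum at PBE0-D3(BJ)/def2-SVP//B3LYP-D3(BJ)/def2-SVP in the gas phase that comes to 42.0 kcal/mol. The calculation also gives a barrier in electronic energy above the reactant at its lowest located minimum at ωB97M-V/def2-TZVP//B3LYP-D3(BJ)/def2-SVP in the gas phase that comes to 38.1 kcal/mol. Then there is a barrier in electronic energy above the reactant at its lowest located minimum at ωB97X-D/def2-TZVP//B3LYP-D3(BJ)/def2-SVP in the gas phase that comes to 40.5 kcal/mol.

B: Now the two sides of the step. What separates the ketone from carbon monoxide and the ring product?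

A: The whole step carries a reaction energy in electronic energy between the separate, relaxed molecules of the two sides at B3LYP-D3(BJ)/def2-SVP in the gas phase that comes to 11.3 kcal/mol. Next stands a reaction energy in electronic energy between the separate, relaxed molecules of the two sides at PBE0-D3(BJ)/def2-SVP//B3LYP-D3(BJ)/def2-SVP in the gas phase that comes to 22.0 kcal/mol. The calculation also has a reaction energy in electronic energy between the separate, relaxed molecules of the two sides at ωB97M-V/def2-TZVP//B3LYP-D3(BJ)/def2-SVP in the gas phase that comes to 7.8 kcal/mol. Then comes a reaction energy in electronic energy between the separate, relaxed molecules of the two sides at ωB97X-D/def2-TZVP//B3LYP-D3(BJ)/def2-SVP in the gas phase that comes to 10.4 kcal/mol.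

B: Back to the barrier. Measured against the level of the geometry, how large is each shift?

A: In the same order, going from B3LYP-D3(BJ)/def2-SVP to PBE0-D3(BJ)/def2-SVP//B3LYP-D3(BJ)/def2-SVP, in electronic energy in the gas phase, raises the barrier, counted from the reactant at its lowest located minimum, by 6.9 kcal/mol.

B: The next one?

A: Going from B3LYP-D3(BJ)/def2-SVP to ωB97M-V/def2-TZVP//B3LYP-D3(BJ)/def2-SVP, in electronic energy in the gas phase, raises the barrier, counted from the reactant at its lowest located minimum, by 3.0 kcal/mol.

B: And the remaining one?

A: Going from B3LYP-D3(BJ)/def2-SVP to ωB97X-D/def2-TZVP//B3LYP-D3(BJ)/def2-SVP, in electronic energy in the gas phase, raises the barrier, counted from the reactant at its lowest located minimum, by 5.4 kcal/mol.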